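Notes on this one, starting from the drawing: `O=[S@@:5]1[O:4][CH2:2][CH:7]=[CH:3][C@H:1]1C1CC1>>O=[S:5]=[O:4].C1CC1/[CH:1]=[CH:3]/[CH:7]=[CH2:2]`. C1 carries a cyclopropyl group and one hydrogen, and it is bonded to S5 and C3. C2 is a methylene group between O4 and C7. Besides O4 and C1, S5 holds a doubly bonded oxygen with no label.

As drawn, from left to right, this step is a retro-hetero-Diels-Alder loss of sulfur dioxide from a sultine to a diene.

The left side is one molecule, `O=[S@@:5]1[O:4][CH2:2][CH:7]=[CH:3][C@H:1]1C1CC1`, a six-membered ring with the atoms S5, O4, C2, C7, C3 and C1 in that order and a double bond between C7 and C3. S5 and C1 are both drawn as stereocentres. The right side has two molecules: sulfur dioxide, `O=[S:5]=[O:4]`, and the diene `[CH2:2]=[CH:7]/[CH:3]=[CH:1]/C1CC1`, an open chain of four carbons with the cyclopropyl group at one end. Two bonds break, C1-S5 and C2-O4. Sulfur dioxide is made up of S5, O4 and the unlabelled oxygen, and O4-S5 rises to a double bond. In the diene, C1-C3 rises to a double bond, C7-C2 rises to a double bond, and C3-C7 drops to a single bond. C2 is now the terminal methylene carbon. Across C1-C3, the cyclopropyl group and C7 are drawn trans.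

The energies are electronic, in the gas phase; both levels are run on one set of geometries, from B3LYP-D3(BJ)/def2-SVP; each reaction energy is taken between the separate, relaxed molecules of the two sides. This step's reaction energy is 13.2 kcal/mol at B3LYP-D3(BJ)/def2-SVP and 7.4 kcal/mol at ωB97M-V/def2-TZVP, a shift of -5.8 kcal/mol. Over 326 counted steps of this class, the median shift is -5.8 kcal/mol and eight of ten fall between -6.9 kcal/mol and -4.1 kcal/mol; among those counted, this step lies inside that span. As to a further step of the class, its reaction energy at B3LYP-D3(BJ)/def2-SVP less 5.8 kcal/mol stands for the one at ωB97M-V/def2-TZVP, allowing 1.7 kcal/mol (how far the span above reaches from its median); what the margin covers is the shift's spread among the counted steps, not the error of either level. Worked on this step, 13.2 kcal/mol less 5.8 kcal/mol makes 7.4 kcal/mol: the value at ωB97M-V/def2-TZVP, to the tenth.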